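On seeing the two structures, the forecaster thought of a four-centre addition across a double bond. The starting materials are `N[C:5](=O)[OH:3]` and `[CH2:2]=[CH:8]C`, and the product is `C[CH:8]([OH:3])[CH2:2][C:5](N)=O`. Read off the drawings, the job is plain enough. C2-C5 forms, C8-O3 forms, and C5-O3 breaks. The hydroxyl group on O3 keeps its hydrogen throughout, and the methyl group stays on C8.

The forecaster reasoned that a group transfer through so tight a ring would be very costly. It reasoned that the carbon-oxygen bond to be cut would be a stubborn one, since the amino group next door should stabilise the carbamoyl carbon. The forecaster argued that the double bond of the alkene would have to be largely disrupted before either new bond could give anything back. The methyl group was thought to help somewhat, by supporting positive character expected to build on the internal carbon. On balance the forecaster expected a barrier well above those of ordinary ring-shaped additions.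

As to the look of the saddle point, the forecaster reasoned that two bonds forming while one breaks in a tight ring should put the transition state in the middle of the path. The forecaster also expected the new carbon-carbon contact to be the longer of the two forming bonds, and it reasoned that the size of carbon and an oxygen arriving sooner would be the causes.

Now to the calculation itself. For naming, partner A is `N[C:5](=O)[OH:3]`, which bears O3 and C5, and partner B is `[CH2:2]=[CH:8]C`, which bears C2 and C8. At the saddle point the reacting atoms form a ring of four atoms, made up of C5, O3, C8 and C2, and the path runs in one stage.

Geometry comes ahead of energy. The optimised saddle point has C2-C5 measuring 1.83 Å at the transition state, against C2-C5 measuring 1.52 Å at the product end of the path. On this carbon-carbon distance, the blind forecast of 2.20 Å for C2-C5 at the transition state was 0.37 Å too long. The oxygen end of the ring is the next thing to look at. There the structure shows C8-O3 measuring 2.02 Å, with C8-O3 measuring 1.41 Å at the product end of the path as the end value. The blind forecast of 2.02 Å for C8-O3 at the transition state was exactly right, which counts as a hit. The bond that has to go is C5-O3. The computed path has C5-O3 measuring 1.36 Å at the reactant end of the path and C5-O3 measuring 1.62 Å at the transition state.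

How far has each bond come in electronic terms? A word on definitions: bond orders are Wiberg bond orders in the IAO basis and charges are IAO charges, at B3LYP-D3(BJ)/def2-SVP. By that count, C2-C5 has made 56% of its change in bond order at the transition state, while C8-O3 has made 32% of its change in bond order. The guess that C2-C5 would be the longer forming bond, with the oxygen arriving sooner, does not hold: C2-C5 is both shorter and further along. For the breaking bond, C5-O3 has made 40% of its change in bond order. The alkene itself appears as C8-C2 with a bond order of 1.29. Over the ring as a whole, on average the three forming and breaking bonds stand at 43% of their change in bond order. Regarding the place of the saddle point along the path, the blind forecast that the transition state would be central holds: the transition state is central.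

Some charge moves between the two molecules on the way up: partner B has given up 0.27 e of charge at the transition state.

What does the climb cost? On conventions, what follows is electronic energy at ωB97M-V/def2-TZVP on geometries from B3LYP-D3(BJ)/def2-SVP in the gas phase wherever nothing else is named, with each barrier counted from the separated molecules. Splitting the cost between the two molecules, the analysis finds that the electronic distortion energy of partner A at B3LYP-D3(BJ)/def2-SVP in the gas phase, 51.1 kcal/mol, is larger than that of partner B, 12.6 kcal/mol. Set against this is an electronic interaction energy of -5.1 kcal/mol between the two distorted partners at the transition state at B3LYP-D3(BJ)/def2-SVP in the gas phase. At the level of the geometries the result is a barrier in electronic energy above the separated molecules at B3LYP-D3(BJ)/def2-SVP in the gas phase that comes to 58.7 kcal/mol. The refined energy yields a barrier in electronic energy above the separated molecules at ωB97M-V/def2-TZVP//B3LYP-D3(BJ)/def2-SVP in the gas phase that comes to 61.5 kcal/mol. Concerning that height, the blind forecast of 63.0 kcal/mol for the barrier in electronic energy above the separated molecules at ωB97M-V/def2-TZVP//B3LYP-D3(BJ)/def2-SVP in the gas phase was 1.5 kcal/mol too high, which counts as a hit.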